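`[Pd:1](<-[C:2]1N(c2c(cccc2C(C)C)C(C)C)C=CN1c1c(cccc1C(C)C)C(C)C)([Br:6])[C@@H:4]([CH2:3]c1ccccc1N(C)c1nc(C)cc(n1)C)C(OC)=O`

A: Next to the palladium sit C4, which carries a methyl ester, and C3, which carries an aryl ring with an amine arm ending in a pyrimidine ring.

`[Pd:1](<-[C:2]1N(c2c(cccc2C(C)C)C(C)C)C=CN1c1c(cccc1C(C)C)C(C)C)([Br:6])[C@@H:4]([CH2:3]c1ccccc1N(C)c1nc(C)cc(n1)C)C(OC)=O>>[PdH:1]<-1(<-[C:2]2N(C=CN2c2c(cccc2C(C)C)C(C)C)c2c(C(C)C)cccc2C(C)C)(<-[CH:4](=[CH:3]1c1c(cccc1)N(C)c1nc(C)cc(C)n1)C(OC)=O)[Br:6]`

B: The ligands of Pd1 at the start include a bis(diisopropylphenyl) imidazolylidene carbene and bromide. Arrows in the drawing mark atoms through which ligands lend electrons to the metal, and neighbouring carbons with arrows are held side-on as one unit.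

A: The drawing omits it, but at the start H3 and C3 are already held by Pd1, an agostic contact.

B: What happens here is the loss of a beta hydrogen from a palladium alkyl to the metal.

A: In the drawing Pd1-H3 forms while C3-H3 breaks; C3 joins Pd1 as part of the bound alkene.

B: The structures and energies were computed with the neural network potential OrbMol v2.

A: On Pd1, C4 lies opposite C2 at the start and the former H3 opposite Br6 at the end; forms with the ligands rearranged were not examined.

B: The forecaster, given the drawing, the kind of step and a note on the starting form but no number, reasoned that with C3-H3 already leaning into the open site on Pd1, much of the cost of bringing the hydrogen over had been paid. It judged that C4, opposite the strongly donating carbene, held a weakened bond to Pd1 that could slide toward a side-on hold, and that H3 arrived opposite the weak bromide, the best seat for a hydride. It added that the ester on C4 made the emerging alkene electron-poor, helping the metal to donate back, while the aryl ring on C3 stabilised the forming double bond and loosened the benzylic hydrogen. Against this it weighed a stronger, more polar Pd1-C4 bond, the need for the large carbene and the crowded arm to rotate a little into a flat arrangement, and a fairly well stabilised starting minimum. On balance it settled on a small barrier. For the saddle it pictured a flat, product-like structure with the hydride almost formed, H3 held by Pd1 with close to a full bond, and C3-H3 well stretched, largely broken but still in contact.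

A: OrbMol v2 imitates ωB97M-V/def2-TZVPD, and a small network taught at that level on like steps corrected the electronic energies.

B: What came out for the energies?

A: Values are gas-phase electronic energy, measured from the starting form, unless noted.

B: The hydrogen crosses a barrier that comes to 2.7 kcal/mol in electronic energy.

A: The path was traced from a single initial conformer.

B: The guess for the barrier in electronic energy, 5.0 kcal/mol, proved 2.3 kcal/mol too high.

A: The same path carries a free energy barrier of 1.4 kcal/mol at 298 K and one atmosphere (low modes treated after Grimme).

B: The thermal terms were taken from the potential without the correction.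

A: Zero-point energy is missing from the electronic energies, while a hydrogen moves in this step. The end minus the start is 0.6 kcal/mol in electronic energy, too little to call one the lower.

B: The free energy of the step at 298 K comes to -0.4 kcal/mol. One barrier of the step, forward or back, is near the error of the method.

A: The remaining steps of the cycle were not computed.

B: Where does H3 stand at the top of the path?

A: At the transition state Pd1-H3 is 1.55 Å, in the product form 1.54 Å. For Pd1-H3 at the saddle point the guess came to 1.60 Å, 0.05 Å too long.

B: And the bond it leaves?

A: C3-H3 passes from 1.23 Å in the reactant form to 1.68 Å at the transition state. On C3-H3 in the transition structure the forecaster said 1.50 Å, which is 0.18 Å too short.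

B: What do the two carbons do meanwhile?

A: Pd1-C3 is 2.26 Å in the reactant form and 2.23 Å at the saddle. Pd1-C4 is 2.04 Å in the reactant form, 2.13 Å in the transition state and 2.23 Å in the product form. C4-C3 passes from 1.48 Å in the reactant form to 1.41 Å in the transition structure and to 1.37 Å in the product form.

B: And the other ligands on Pd1?

A: Pd1-Br6 runs from 2.44 Å through 2.50 Å at the saddle point to 2.54 Å. In the reactant form Pd1-C2 is 2.06 Å, at the transition state 2.02 Å, in the product form 1.99 Å. At the transition state the angle C2-Pd1-H3 is 86°, in the product form 79°.

B: How does the alkene finish?

A: The bound alkene ends with its two groups on opposite sides of the double bond.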